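`C[C:5]([O:3][CH2:9][CH:7]=[CH2:6])=[CH2:4]`

Notes to self on the allyl vinyl ether series. Start from the drawings. Every member has the same chain of six reacting atoms: C4, C5, O3, C9, C7, C6. The methyl member shows it well: `C[C:5]([O:3][CH2:9][CH:7]=[CH2:6])=[CH2:4]>>C[C:5](=[O:3])[CH2:4][CH2:6][CH:7]=[CH2:9]`. C4 and C6 are the two methylene ends of the chain, and O3 sits between the vinyl carbon C5 and the allylic carbon C9. The bond C4-C6 forms and the bond O3-C9 breaks. As drawn, C5-O3 rises to a double bond and C4-C5 drops to a single bond. In the allyl part, C9-C7 rises to a double bond and C7-C6 drops to a single bond. The product is a carbonyl compound with a pendant alkene.

What varies is the group on C5. That carbon is bonded to O3 on one side and to C4 on the other, and it ends up as the carbonyl carbon. No other reacting atom carries a changing group. Grouping the members by the atom that is attached to C5: two have a halogen there, the fluoro member `C=CCOC(=C)F` and the chloro member `C=CCOC(=C)Cl`. Two have an oxygen there, the methoxy member `C=CCOC(=C)OC` and the trimethylsiloxy member `C=CCOC(=C)O[Si](C)(C)C`. Three have a carbon there, the methyl member, the phenyl member `C=CCOC(=C)c1ccccc1` and the trifluoromethyl member `C=CCOC(=C)C(F)(F)F`. The hydrogen member `C=CCOC=C` is the bare parent.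

Now the ranking from the structures alone. The forecaster pictured the fragment of C4, C5 and O3 taking on positive charge at C5 and negative charge at O3 on the way to the carbonyl group. It reasoned that a group which gives electron density to C5 would bring the barrier down, and that a group which pulls density away would push it up. The forecaster judged the trimethylsiloxy group the strongest giver and expected it to have the lowest barrier, with the methoxy group expected right behind. The phenyl group was expected next through conjugation, then the methyl group. The forecaster thought the halogens ambiguous, since their lone pairs should give while their inductive pull should take. It expected fluoro after methyl, then chloro, then the hydrogen member. The trifluoromethyl group was expected to have the highest barrier, as a group that should only pull.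

Convention before any energy: unless something else is named, an energy here is an electronic energy at ωB97M-V/def2-TZVP on geometries from B3LYP-D3(BJ)/def2-SVP in the gas phase, and a barrier is counted from the reactant at its lowest located minimum. On the ranking itself, the blind forecast that the barriers would rise in the order the trimethylsiloxy member, the methoxy member, the phenyl member, the methyl member, the fluoro member, the chloro member, the hydrogen member and the trifluoromethyl member does not hold: in rising order of the barrier in electronic energy above the reactant at its lowest located minimum at ωB97M-V/def2-TZVP//B3LYP-D3(BJ)/def2-SVP in the gas phase: the chloro member, 22.5 kcal/mol, and the fluoro member, 23.3 kcal/mol, about the same; the methoxy member, 24.5 kcal/mol, and the trimethylsiloxy member, 25.2 kcal/mol, about the same; the trifluoromethyl member, 29.2 kcal/mol, and the phenyl member, 29.6 kcal/mol, about the same; the methyl member, 32.5 kcal/mol, and the hydrogen member, 33.4 kcal/mol, about the same. Across the eight members the calculation has a range of 10.9 kcal/mol between the lowest and the highest value of the barrier in electronic energy above the reactant at its lowest located minimum at ωB97M-V/def2-TZVP//B3LYP-D3(BJ)/def2-SVP in the gas phase in the series.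

Which other quantity goes along with these barriers? I take the new bond, since it is the one that closes the ring of six reacting atoms. The lengths come out like this: in rising order of the length of C4-C6 at the transition state: the phenyl member, 2.31 Å, and the methyl member, 2.32 Å, and the hydrogen member, 2.34 Å, and the trifluoromethyl member, 2.34 Å, about the same; the trimethylsiloxy member, 2.44 Å, and the methoxy member, 2.45 Å, and the chloro member, 2.46 Å, and the fluoro member, 2.47 Å, about the same. Does the C4-C6 distance at the transition state go with the barrier?

Among the eight members, in every pair that differs in both, the lower barrier in electronic energy above the reactant at its lowest located minimum at ωB97M-V/def2-TZVP//B3LYP-D3(BJ)/def2-SVP in the gas phase goes with the longer C4-C6 distance at the transition state; in eight further pairs the barrier differs though that distance does not.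

Next, the reaction energies, taking one member of each kind. The methoxy member has a reaction energy of -36.7 kcal/mol in electronic energy between the separate, relaxed molecules of the two sides at ωB97M-V/def2-TZVP//B3LYP-D3(BJ)/def2-SVP in the gas phase for the methoxy member. The fluoro member has a reaction energy of -33.1 kcal/mol in electronic energy between the separate, relaxed molecules of the two sides at ωB97M-V/def2-TZVP//B3LYP-D3(BJ)/def2-SVP in the gas phase for the fluoro member. For the parent the computed value is a reaction energy of -17.5 kcal/mol in electronic energy between the separate, relaxed molecules of the two sides at ωB97M-V/def2-TZVP//B3LYP-D3(BJ)/def2-SVP in the gas phase for the hydrogen member. The trifluoromethyl member comes with a reaction energy of -17.0 kcal/mol in electronic energy between the separate, relaxed molecules of the two sides at ωB97M-V/def2-TZVP//B3LYP-D3(BJ)/def2-SVP in the gas phase for the trifluoromethyl member. Does the reaction energy go with the barrier over all eight?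

Among the eight members, in seventeen of the twenty-one pairs that differ in both, the lower barrier in electronic energy above the reactant at its lowest located minimum at ωB97M-V/def2-TZVP//B3LYP-D3(BJ)/def2-SVP in the gas phase goes with the lower reaction energy between the separate, relaxed molecules of the two sides, in the other four with the higher; in three further pairs the barrier differs though the reaction energy does not.

Last item for my own reference: how the two bonds stand at the saddle point. A note on the measure: bond orders are Wiberg bond orders in the IAO basis, at B3LYP-D3(BJ)/def2-SVP. For the chloro member, C4-C6 stands at 26% of its change in bond order at the transition state of the chloro member, and O3-C9 stands at 50% of its change in bond order. In the calculation the transition state of the chloro member is early. For the parent, C4-C6 stands at 32% of its change in bond order at the transition state of the hydrogen member, and O3-C9 stands at 53% of its change in bond order. There the transition state of the hydrogen member is central.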